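In `c1(CCC[N:9](Cc2cc3c(cccc3)cc2)CC(C)C)ccccc1.C[CH2:6][Br:4]>>CC(C)C[N@@+:9](CCCc1ccccc1)(Cc1ccc2ccccc2c1)[CH2:6]C.[Br-:4]`, N9-C6 is the bond to be made and C6-Br4 the bond to be broken. C6 is the methylene carbon of the bromoethane, bonded to Br4 among the reactants and to N9 in the product. In the substrate N9 carries three carbon substituents: an isobutyl group, a phenylpropyl chain and a naphthylmethyl group. In the product the ethyl group makes a fourth, N9 bears a formal positive charge, and Br4 stands alone as bromide. In kind, the step is a substitution of halide by a tertiary amine. How high is the saddle point of this step, in which kind of energy, and counted from where? Energies and coordinates are those of OrbMol v2 (a neural network potential). For this step, gas-phase electronic energy is meant, counted from the separate molecules, except where stated. The saddle point presents a barrier that comes to 24.0 kcal/mol in electronic energy above the separated molecules. The path began from one initial conformer.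

Free energy is the next kind to place. In the treatment of low modes after Grimme, the entropy of each vibration lies between that of a harmonic oscillator and that of a free rotor, the softer vibrations lying closer to the rotor, while zero-point energy and enthalpy stay harmonic. The same saddle point then shows a barrier that comes to 39.5 kcal/mol in free energy (298 K and 1 atm, Grimme's treatment of low modes) above the separate molecules. Put as a shift, on the scale of free energy, the barrier counted from the separated molecules lies 15.5 kcal/mol higher than in electronic energy.

Which zero stands under the count? One zero is the two molecules apart; the other is the pair that the substrate and the bromoethane form. For that pair the saddle point shows a barrier that comes to 29.1 kcal/mol in electronic energy above the complex of the two partners. Between the two zeros, the electronic barrier is 5.1 kcal/mol higher from the partners' complex than from the separated molecules. The fourth number for the one saddle point is a barrier that comes to 31.7 kcal/mol in free energy above the complex of the two partners. The potential aims to copy ωB97M-V with def2-TZVPD.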